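The reaction as drawn is `CC=[C:4]=[O:7].C[C:6](Cl)=[C:2]=O>>C/C=[C:4]1\[O:7][C:2](=O)[C@@:6]1(C)Cl`. As drawn, from left to right, this step is a [2+2] cycloaddition of two ketenes to a 4-alkylidene beta-lactone (the diketene type). Two bonds have to be made, C6-C4 and C2-O7, while C6-C2 drops to a single bond and C4-O7 drops to a single bond. One reactant is methylketene, with C4 as its ketene carbon and O7 as its oxygen. The other is chloro(methyl)ketene, with C2 as its ketene carbon and C6 as the carbon that bears the chlorine atom and a methyl group. The product has a four-membered ring of C4, O7, C2 and C6. In that ring, O7 is the ring oxygen between C4 and C2. C2 is a carbonyl carbon, bonded to an oxygen outside the ring. C4 bears an exocyclic double bond to a carbon with a methyl group on it. C6 is a stereocentre, with four different substituents. The two levels differ in how the energy is computed, not in the structures: the geometries are those of B3LYP-D3(BJ)/def2-SVP; each reaction energy is taken between the separate, relaxed molecules of the two sides; the energies are electronic, in the gas phase. For this step the calculation gives a reaction energy of -34.5 kcal/mol at M06-2X/def2-TZVP and of -36.7 kcal/mol at ωB97M-V/def2-TZVP: a shift of -2.2 kcal/mol. Over 134 counted steps of this class, the shift has its median at -1.9 kcal/mol; -2.5 kcal/mol to -1.3 kcal/mol holds eight of ten; among those counted, this step lies inside that span. With a further step of this class in hand, take 1.9 kcal/mol off the value at M06-2X/def2-TZVP, and the result estimates that step's reaction energy at ωB97M-V/def2-TZVP, give or take 0.6 kcal/mol, that span's farthest reach from its median; it is the shift's spread that the margin measures: how near either level comes to the true value is another matter. This step by the rule: -34.5 kcal/mol less 1.9 kcal/mol comes to -36.4 kcal/mol; the value computed at ωB97M-V/def2-TZVP is -36.7 kcal/mol; the two values lie 0.3 kcal/mol apart, inside the margin.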